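The reaction as drawn, `C[C:6]1=[C:5](C)[C@@H:7](C(F)(F)F)[C:3]1=O>>C[C:6](/[C:5](C)=[CH:7]\C(F)(F)F)=[C:3]=O`, has a methyl group on C5 and another on C6, an oxygen doubly bonded to C3, and on C7 a hydrogen and a trifluoromethyl group.

As drawn, from left to right, this step is an electrocyclic ring opening of a cyclobutenone to a vinylketene.

What is the reactant? The molecule `CC1=C(C)[C@@H](C(F)(F)F)C1=O` is a ring of four carbon atoms that holds one ketone group and one carbon-carbon double bond.

How are the ring atoms joined? C3, the carbonyl carbon, is bonded to C6 on one side and to C7 on the other. C5 and C6 share the double bond of the ring. C7 is the saturated ring carbon between C3 and C5, and it is a stereocentre, drawn with one configuration.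

Which bond breaks? C3-C7 breaks. It joins the carbonyl carbon to the carbon that bears the trifluoromethyl group. No new bond forms between atoms that stood apart in the reactant.

Which bonds change order? C3-C6 rises to a double bond, C5-C7 rises to a double bond, and C6-C5 drops to a single bond. The oxygen stays on C3, the two methyl groups stay on C5 and C6, and the hydrogen and the trifluoromethyl group stay on C7.

What is new in the product? The molecule `C[C:6](=[C:3]=O)/[C:5](C)=[CH:7]\C(F)(F)F` holds no ring. It is an open chain that ends in a ketene unit at C3, and C7 has ceased to be a stereocentre. The double bond C5-C7 is drawn with the trifluoromethyl group and C6 on the same side.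

B3LYP-D3(BJ)/def2-SVP, gas phase, for energies, geometries and harmonic frequencies alike; in this class one molecule passes through the saddle point, and both barriers count from the reactant at its lowest located minimum.

Added here is the change in zero-point energy, the energy that a molecule's vibrations keep even at absolute zero.

In electronic energy 28.6 kcal/mol, with zero-point energy 26.9 kcal/mol: this reaction's correction comes to -1.7 kcal/mol.

In the 606 reactions counted for this class the median correction is -1.7 kcal/mol, four in five from -1.9 kcal/mol to -1.5 kcal/mol.

A margin of 0.2 kcal/mol around the electronic barrier less 1.7 kcal/mol took in at least four in five of these reactions: keep it for a further reaction.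

28.6 kcal/mol less 1.7 kcal/mol leaves 26.9 kcal/mol; computed: 26.9 kcal/mol; the gap, 0.0 kcal/mol, lies inside the margin.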